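Bonds to make and break in `c1ccc([C:4]#[N+:8][CH2-:1])cc1.CCOC[C:3]#[CH:2]>>CCOC[C:3]1=[CH:2][C:4](c2ccccc2)=[N:8][CH2:1]1`: C4-C2 and C1-C3 have to form, and none has to break. The step drawn here, read from left to right, is a 1,3-dipolar cycloaddition of a nitrile ylide to an alkyne. The ylide `c1ccc([C:4]#[N+:8][CH2-:1])cc1` is a chain of three heavy atoms, C4, N8 and C1. C4 carries a phenyl ring and is drawn with a triple bond to N8, which holds the formal plus charge. C1 is a methylene end with the formal minus charge. The alkyne `CCOC[C:3]#[CH:2]` has one substituent: C2 is the terminal carbon with its single hydrogen, and C3 carries an ethoxymethyl group, a methylene tied to the oxygen of an ethyl ether. Note the pairing of ends: the phenyl-bearing carbon of the ylide takes the terminal alkyne carbon, and the methylene end takes the substituted alkyne carbon. C2-C3 is drawn triple in the alkyne and double in the product. The carbon-nitrogen triple bond of the ylide is likewise drawn double there. The product `CCOC[C:3]1=[CH:2][C:4](c2ccccc2)=[N:8][CH2:1]1` is a neutral five-membered ring of four carbons and one nitrogen. In that ring C4 bears the phenyl group, C2 a hydrogen, C3 the ethoxymethyl group and C1 two hydrogens. Both barriers are electronic energies in the gas phase, counted from the separated molecules, on geometries from B3LYP-D3(BJ)/def2-SVP. 11.4 kcal/mol at B3LYP/def2-SVP, 5.1 kcal/mol at B3LYP-D3(BJ)/def2-SVP: this step's barrier moves by -6.3 kcal/mol between the two. The class's own record, 143 steps computed alike: a median move of -6.3 kcal/mol, eight of ten from -9.1 kcal/mol to -5.2 kcal/mol: this step lies inside that span. For a next step computed alike expect the barrier at B3LYP-D3(BJ)/def2-SVP within 2.8 kcal/mol of its barrier at B3LYP/def2-SVP plus the class's median: eight of ten or more of the counted steps lay inside. If nothing is added, this step's barrier at B3LYP/def2-SVP is 6.3 kcal/mol off the one at B3LYP-D3(BJ)/def2-SVP; adding the median gives 5.1 kcal/mol and leaves 0.0 kcal/mol: within the allowance. This step belongs to the 143 steps counted.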